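`C/[N:5]=[N+:3](\C)[N-:2]c1ccccc1.CS[C:1]#[CH:6]`

One group is exchanged between the two reactions: the alkyne carbon C1 carries a methylthio group in one member and a trifluoromethyl group in the other. The alkynes are `[CH:6]#[C:1]SC` and `[CH:6]#[C:1]C(F)(F)F`, and both meet the same molecule, `C/[N:5]=[N+:3](\C)[N-:2]c1ccccc1`, with its chain of N2, N3 and N5. What can be read from the drawings before any calculation? N5-C6 forms, N2-C1 forms, C1-C6 drops from a triple to a double bond, and N5-N3 drops to a single bond. A ring of five atoms closes. The exchanged group therefore stands directly on an atom that gains a bond, while its neighbour C6 carries a hydrogen.

A careful reader has several things to ask here. Do the two members differ in barrier at all, and by how much? Does the exchange touch N2-C1 alone, or N5-C6 as well? How evenly do the two new bonds grow in each member? Where does each step end?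

Any answer in energy needs its terms, and these come now: what follows is electronic energy at ωB97M-V/def2-TZVP on geometries from B3LYP-D3(BJ)/def2-SVP in the gas phase wherever nothing else is named, with each barrier counted from the separated molecules. On the height of the step, from the trifluoromethyl member to the methylthio member the barrier in electronic energy above the separated molecules at ωB97M-V/def2-TZVP//B3LYP-D3(BJ)/def2-SVP in the gas phase goes up by 3.4 kcal/mol, from 8.3 kcal/mol to 11.7 kcal/mol.

That is one number for each member, and it describes neither saddle point. What has to be known next is the state of the bonds there, and for that a measure is needed: by bond order is meant the Wiberg bond order in the IAO basis, at B3LYP-D3(BJ)/def2-SVP. The exchanged group stands on C1. The bond to examine next is N2-C1, then N5-C6 at the terminal carbon. Has each of them come as far in the one member as in the other? The two members are about the same in the mean share of their change in bond order that the two forming bonds have made, the share of its change in bond order that N5-C6 has made and the share of its change in bond order that N2-C1 has made, all at the transition state.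

Within the methylthio member, how do the two new bonds stand against each other? At the transition state of the methylthio member, N2-C1 is less advanced than N5-C6. How evenly do the two bonds change, member by member? The synchronicity at the transition state of the methylthio member, 0.70, is smaller than that at the transition state of the trifluoromethyl member, 0.79. And where on the path do the two saddle points stand? The transition state is early in both members.

The end of the step still has to be checked. The products are the rings `CSC1=CN(C)N(C)N1c1ccccc1` and `CN1C=C(C(F)(F)F)N(c2ccccc2)N1C`, and the reaction energy in electronic energy between the separate, relaxed molecules of the two sides at ωB97M-V/def2-TZVP//B3LYP-D3(BJ)/def2-SVP in the gas phase for the trifluoromethyl member, -69.7 kcal/mol, is lower than that for the methylthio member, -65.9 kcal/mol.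

One doubt remains: how far does the gap in barriers hang on the method? The barrier in electronic energy above the separated molecules at B3LYP-D3(BJ)/def2-SVP in the gas phase for the methylthio member, 5.7 kcal/mol, is higher than that for the trifluoromethyl member, 3.5 kcal/mol.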